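`Fc1ccc([C:4]#[N+:3][CH2-:8])cc1.C=[C:9]=[CH2:5]>>C=[C:9]1[C:4](c2ccc(F)cc2)=[N:3][CH2:8][CH2:5]1`

`C[C:4]#[N+:3][CH2-:8].C=[C:9]=[CH2:5]>>C=[C:9]1[C:4](C)=[N:3][CH2:8][CH2:5]1`

The pair shown is made of two reactions of a single class: each time, from left to right as drawn, a 1,3-dipolar cycloaddition of a nitrile ylide to an alkene.

One group separates the two reactions: C4 bears a 4-fluorophenyl group in the 4-fluorophenyl member and a methyl group in the methyl member. The left-hand side of each reaction holds two molecules. One is the nitrile ylide, a chain of C4, N3 and C8 in which C4 is triply bonded to N3, N3 carries a positive formal charge and the methylene end C8 a negative one. The other is allene, whose central carbon C9 is doubly bonded to C5 and to a second terminal methylene. The right-hand side of each reaction is one molecule, built on a five-membered ring with one nitrogen atom. Its ring runs from C4 through N3, C8, C5 and C9 back to C4. Two bonds stand on the right-hand side that the left-hand side lacks: C4-C9 and C8-C5. C9-C5 drops to a single bond, the carbon-nitrogen triple bond becomes a double bond, and the formal charges on N3 and C8 are gone. The changed group stands directly on C4 on both sides, an atom whose bonds change: in the nitrile ylide at the end of the chain opposite C8, in the product on the ring carbon between N3 and C9.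

A reaction energy is, for both members, the difference between the separate, relaxed molecules of the two sides, left-hand side subtracted from right-hand side; what is compared throughout is the electronic reaction energy in the gas phase; reaction energies are ranked with their signs, the more negative being the lower, and not ranked at 1.0 kcal/mol or less apart; at neither level is a structure relaxed again: reactants and products stand as optimised at B3LYP-D3(BJ)/def2-SVP. The 4-fluorophenyl member has a reaction energy of -84.5 kcal/mol at M06-2X/def2-TZVP, the methyl member one of -87.1 kcal/mol: the methyl member is lower in reaction energy by 2.6 kcal/mol. For the reaction energy at ωB97M-V/def2-TZVP the calculation returns -88.1 kcal/mol for the 4-fluorophenyl member and -90.6 kcal/mol for the methyl member, so that the methyl member lies 2.5 kcal/mol lower. The difference, the methyl member's reaction energy less the 4-fluorophenyl member's, is what a formal exchange would cost or give: the methyl member's reaction forwards together with the 4-fluorophenyl member's backwards. On going from M06-2X/def2-TZVP to ωB97M-V/def2-TZVP the reaction energy of the 4-fluorophenyl member shifts by -3.6 kcal/mol, the one of the methyl member by -3.5 kcal/mol; the difference was -2.6 kcal/mol and becomes -2.5 kcal/mol: a change of 0.1 kcal/mol. The count for this class covers 328 pairs built from 315 reactions: a pair's difference changes by a median of 0.2 kcal/mol, against 3.7 kcal/mol for a reaction energy alone, both as sizes; in eight pairs out of ten the change is 0.4 kcal/mol or less; for the 211 pairs that can be ranked at M06-2X/def2-TZVP, the ranking at ωB97M-V/def2-TZVP is the same in 201, reversed in none and too close to call in 10; the pairs counted for the class include this pair. If a pair is a new one of this class, take the difference as it stands at M06-2X/def2-TZVP and use that value at ωB97M-V/def2-TZVP: eight pairs out of ten stay within 0.4 kcal/mol; the ranking is kept in 201 of 211 ranked pairs; for a single reaction energy the median shift is 3.7 kcal/mol: at least twice a difference's 0.2 kcal/mol; the counts compare one setting with the other and give no verdict on either level. The rule, applied to this pair, misses by 0.1 kcal/mol, within the 0.4 kcal/mol allowed; the methyl member stays the lower member, at M06-2X/def2-TZVP and at ωB97M-V/def2-TZVP.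

How often such an estimate holds was counted on some computed cases of the class; for further cases it may hold less often.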